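In `CC[C:9](CC=O)([CH2:7]C)[S@@:8](C)=[O:3]`, C9 carries four groups: the sulfur S8, an ethyl group, a methylene group that leads on to the aldehyde carbon, and C7, the methylene carbon of a second ethyl group, with H7 as one of its two hydrogens. S8 bears a methyl group and the oxygen O3, to which it is drawn double-bonded, and S8 is drawn with a defined configuration. The whole step reads `CC[C:9](CC=O)([CH2:7]C)[S@@:8](C)=[O:3]>>CC/[C:9](CC=O)=[CH:7]\C.C[S:8][OH:3]`. The step drawn here, read from left to right, is a sulfoxide syn elimination. The right side holds two separate molecules. One, `CC/[C:9](CC=O)=[CH:7]\C`, is an unsaturated aldehyde in which C9 carries the ethyl group and the methylene group, while C7 carries a methyl group and one hydrogen. The other, `C[S:8][OH:3]`, is methanesulfenic acid, with a methyl group on S8, the former H7 on O3, and a sulfur-oxygen bond drawn single. H7 passes from C7 to O3: H7-O3 forms and H7-C7 breaks. C9-S8 breaks as well, and C7-C9 rises to a double bond. A reaction energy is the difference between the separate, relaxed molecules of the two sides; electronic energies in the gas phase are used throughout; the two levels differ in how the energy is computed, not in the structures: the geometries are those of B3LYP-D3(BJ)/def2-SVP. This step's reaction energy reads -0.8 kcal/mol at B3LYP/def2-SVP and 10.1 kcal/mol at B3LYP-D3(BJ)/def2-SVP: the reaction energy shifts by +10.9 kcal/mol; so the reaction energy changes sign with the level. In this class, with 121 steps counted, the median shift is +8.4 kcal/mol, with eight of ten between +6.2 kcal/mol and +11.4 kcal/mol; this step, one of those counted, lies inside that span. With a further step of this class in hand, add 8.4 kcal/mol to its reaction energy at B3LYP/def2-SVP to estimate the one at B3LYP-D3(BJ)/def2-SVP, usually to within 3.0 kcal/mol (how far that span reaches from its median); the margin tells how well the one level can stand in for the other in this class, not how accurate either is. Applied to this step, the rule turns -0.8 kcal/mol into 7.6 kcal/mol (plus 8.4 kcal/mol); at B3LYP-D3(BJ)/def2-SVP the calculation gives 10.1 kcal/mol, a gap of 2.5 kcal/mol, inside the margin; if the 8.4 kcal/mol is left out, the gap comes to 10.9 kcal/mol.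

How often such an estimate holds was counted on some computed cases of the class; for further cases it may hold less often.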